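What could the forecaster see, and what stayed hidden? It had the drawn reactant `C[NH:9][CH2:6][NH:7][CH3:3]`, the two products `[NH:7]=[CH2:6]` and `C[NH:9][CH3:3]`, and the list of bonds that change. It had no geometry, no bond order and no energy of the saddle point.

What do the structures alone say? In the reactant the methyl carbon C3 is bonded to N7, and the methylene carbon C6 sits between N7 and N9. In the products C3 is bonded to N9, and C6 keeps only N7. Between the two pictures C3-N9 forms, C3-N7 breaks, C6-N9 breaks, and C6-N7 rises to a double bond. The reacting atoms C3, N7, C6 and N9 make a ring of four atoms.

How did the forecaster get from there to a barrier? The forecaster reasoned that a methyl group handed over inside so small a ring could not be attacked from the back. It reasoned that N9 would have to reach C3 on the side from which N7 departs. The forecaster thought that such a front-side substitution at a saturated carbon would be costly, with two weak partial bonds at a small angle. The forecaster argued that the lone pair on N7 would help somewhat, and that N9 would be a reasonable nucleophile. It expected the cost of the ring to outweigh that help.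

What did it say on geometry? The forecaster expected the breaking C3-N7 bond to be long at the transition state. It expected C6-N9 to be somewhat shorter than that, since it thought the cleavage of C6-N9 would fall slightly behind the methyl motion. The forecaster judged that bond making and bond breaking would be roughly balanced, so it guessed a central transition state.

Before any number can be weighed, one has to know whose it is.

The saddle point and the energies are the RGD1 data set's: electronic energies at B3LYP-D3/TZVP in the gas phase, each side as the set optimised it, each molecule on its own. The set assigned the saddle point to this reaction with a trained classifier and reports no path followed from it at a DFT level. Bond orders (Wiberg, IAO basis) and IAO charges are ours, at B3LYP-D3(BJ)/def2-SVP on the set's geometries.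

Where do the atoms of the ring stand at the saddle point? The calculation gives lengths of 2.04 Å for C3-N9 and 2.30 Å for C3-N7 and 1.50 Å for C6-N9 at the transition state. Lengths alone do not tell what each bond is worth, and the bond orders are the next thing to ask for. The calculation gives C3-N9 with a bond order of 0.46 and C3-N7 with a bond order of 0.47. For the two bonds at the methylene carbon it gives C6-N9 with a bond order of 0.89 and C6-N7 with a bond order of 1.16.

How far has each bond come? On the methyl carbon's two bonds: C3-N9 stands at 44% of its change in bond order, and C3-N7 stands at 54% of its change in bond order. On the bond at the methylene carbon: C6-N9 stands at 11% of its change in bond order. Set side by side, C3-N7 is further along than C6-N9 at the transition state, and at the transition state, C3-N9 is further along than C6-N9. Averaged, the three forming and breaking bonds have made 37% of their change in bond order on average at the transition state. The spread among the bonds is expressed by a synchronicity of 0.65 at the transition state.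

Where does the charge sit? The calculation puts a charge of -0.62 e on N7 at the transition state and a charge of -0.30 e on C3.

How high is the saddle point? The calculation gives a barrier of 83.6 kcal/mol above the reactant. For the two sides against each other it gives a reaction energy of 16.6 kcal/mol. For the back reaction it gives a reverse barrier of 67.0 kcal/mol above the separate products.

Now the verdicts, item by item. On the methyl carbon's breaking bond: the blind forecast of 2.05 Å for C3-N7 at the transition state was 0.25 Å too short. On the bond between C6 and N9: the forecast of 1.95 Å for C6-N9 was 0.45 Å too long. On the position of the saddle point: the blind forecast that the transition state would be central does not hold: the transition state is early. On the height: the blind forecast of 58.0 kcal/mol for the barrier was 25.6 kcal/mol too low.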